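Reading `COC(=O)[C:2]1=[C:8](c2ncco2)[C@H:5]2CC[C@@H:3]1[C:4]2=[O:9]>>COC(=O)[C:2]1=[CH:3]CC[CH:5]=[C:8]1c1ncco1.[C-:4]#[O+:9]` as drawn, the groups come first. The double bond between C2 and C8 carries a methyl ester on C2 and, on C8, an oxazole ring joined through its carbon between nitrogen and oxygen. Next to that double bond sit C3, bonded to C2, and C5, bonded to C8, and each of these two carbons bears one hydrogen. Both are also bonded to C4, the ketone carbon, which is double-bonded to O9 and has no other neighbour. C3 and C5 are linked a second way, through two methylene groups. The reactant has a six-membered carbon ring, and the carbonyl group is a one-atom link across that ring.

In the reaction, C5-C4 breaks and C3-C4 breaks, and C4 departs with O9 as carbon monoxide, a molecule of its own. In the same step, C2-C3 rises to a double bond, C5-C8 rises to a double bond, C4-O9 rises to a triple bond, and C8-C2 drops to a single bond. The organic product is a ring of six carbons with two double bonds that share no atom and stand one single bond apart. C3 and C5 are now alkene carbons, each still with its one hydrogen.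

A card (a summary in numbers, counted over reactions of one class) of this reaction's class rests on 33 reactions that we have computed ourselves; each is, as drawn, a cheletropic loss of carbon monoxide from a cyclic ketone to a diene; they all start from a 7-norbornenone with groups on both carbons of the double bond; they have 15 to 19 non-hydrogen atoms in all. At ωB97M-V/def2-TZVP//B3LYP-D3(BJ)/def2-SVP in the gas phase, all energies are electronic; a barrier counts from the minimum at the reactant end of the path. Half of the card's barriers lie under 38.1 kcal/mol, half over it; the middle eight tenths reach from 35.6 kcal/mol to 39.3 kcal/mol. As an estimate for a member left out, the median of the others has a mean absolute error of 1.2 kcal/mol; for 82% of the members it lies within two kcal/mol. The estimate for this reaction is 38.1 kcal/mol: the median of the members beside it. For this reaction the calculation gives a barrier of 36.3 kcal/mol. Against the card's middle eight tenths this barrier lies inside the span. The estimate came out 1.8 kcal/mol too high, a miss larger than the card's mean error of 1.2 kcal/mol. Of the two breaking bonds the card counts, in each reaction, the shorter and the longer; at the saddle point, for the shorter breaking bond (C3-C4 here) the card's middle eight tenths run from 1.96 Å to 2.10 Å, the card's estimate is 2.05 Å, the calculated length 2.09 Å; for the longer breaking bond (C5-C4 here) the card's middle eight tenths run from 2.11 Å to 2.27 Å, the card's estimate is 2.16 Å, the calculated length 2.14 Å.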